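The bonds to be made and broken carry their atom labels in `C[C:9](C)([N:7]=[CH2:2])[CH2:1]O>>C[C:9](C)=[N+:7]=[CH-:2].O[CH3:1]`. What changes in this step is this: a carbon-hydrogen bond forms, a carbon-carbon bond breaks, a carbon-hydrogen bond breaks and a carbon-nitrogen single bond becomes a double bond; the class of this step holds steps that start from one molecule, taken from two public data sets and computed anew, that share one pattern of such changes with it. In the steps of one class the same bonds change and the same ones share an atom; the members have at most 9 non-hydrogen atoms. The reactant `[CH2:2]=[N:7][C:9](C)(C)[CH2:1]O` is one open-chain imine that also carries a hydroxyl group. Its nitrogen, N7, bears no hydrogen and is bonded to two carbons. C2 is a terminal methylene carbon, double-bonded to N7, and it bears H2 and one further hydrogen. C9 is a quaternary carbon, singly bonded to N7, and it bears two methyl groups and C1. C1 is a methylene carbon that bears the hydroxyl group. Two bonds break in this step, C9-C1 and C2-H2, and one forms, C1-H2, between a carbon and a hydrogen that are not bonded to each other in the reactant. The two carbons that share H2 stand at the ends of the four-atom chain C2, N7, C9, C1. C9-N7 rises to a double bond. The cleavage of C9-C1 divides the molecule into two products. One of them, `[CH3:1]O`, is methanol: C1 bears the hydroxyl group and three hydrogens, the former H2 among them. In the other, `[CH-:2]=[N+:7]=[C:9](C)C`, N7 stands between two double bonds and carries a formal positive charge, C2 carries a formal negative charge and one hydrogen, and C9 bears the two methyl groups and N7. One level throughout, B3LYP-D3(BJ)/def2-SVP, geometries and harmonic frequencies included; 298.15 K, an ideal gas at 1 atm; in this class one molecule passes through the saddle point; each barrier is taken from the minimum at the reactant end of the path. A Gibbs free energy of activation adds to the electronic barrier the changes in zero-point energy, thermal enthalpy and, times minus the temperature, entropy. In electronic energy the barrier is 78.6 kcal/mol, in free energy 71.9 kcal/mol: this step's correction comes to -6.7 kcal/mol. One molecule keeps its translation and nearly all its rotation: the entropy term alone comes to -1.6 kcal/mol. 38 of this class's steps give a median correction of -5.9 kcal/mol; their middle four fifths span -7.3 kcal/mol to -3.7 kcal/mol; the step told here lies inside that range. Taking 5.9 kcal/mol off the electronic barrier of each of these steps gave the one in free energy to within 2.2 kcal/mol in at least four cases in five: the margin to keep. 78.6 kcal/mol less 5.9 kcal/mol leaves 72.7 kcal/mol; computed: 71.9 kcal/mol; the gap, 0.8 kcal/mol, lies inside the margin.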